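`C[CH2:1][CH2:7][N:2]1C[CH2:4]1`

Note to self on the bookkeeping of this step. C1-H1 breaks, C4-H4 breaks and C7-N2 breaks, while H1-H4 forms. The drawn structures also show that C1-C7 rises to a double bond and N2-C4 rises to a double bond. The whole thing is `C[CH2:1][CH2:7][N:2]1C[CH2:4]1>>C[CH:1]=[CH2:7].[H][H].C1[N:2]=[CH:4]1`. The reactant `C[CH2:1][CH2:7][N:2]1C[CH2:4]1` carries a propyl chain on the nitrogen of a three-membered ring. H1 sits on C1, the middle carbon of the chain, and H4 sits on the ring carbon C4. Three fragments come out: `[CH2:7]=[CH:1]C`, `[H][H]` and `[CH:4]1=[N:2]C1`. At the saddle point the reacting atoms form a ring of six atoms: C1, H1, H4, C4, N2 and C7.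

The saddle point and the minima on both sides were optimised at B3LYP-D3(BJ)/def2-SVP, and every other level is a single point on those geometries. What I want to keep for later: how high is the barrier at the geometry's own level, what do the other two levels make of it, and how does the reaction energy come out at each?

Convention for these notes: energies are given in electronic energy at B3LYP-D3(BJ)/def2-SVP in the gas phase, unless something else is named, and a barrier is counted from the minimum at the reactant end of the path.

For the climb the calculation gives a barrier of 85.0 kcal/mol in electronic energy above the minimum at the reactant end of the path at B3LYP-D3(BJ)/def2-SVP in the gas phase. The same functional stripped of its correction term gives a barrier of 86.6 kcal/mol in electronic energy above the minimum at the reactant end of the path at B3LYP/def2-SVP//B3LYP-D3(BJ)/def2-SVP in the gas phase. The other functional gives a barrier of 91.4 kcal/mol in electronic energy above the minimum at the reactant end of the path at M06-2X/def2-TZVP//B3LYP-D3(BJ)/def2-SVP in the gas phase.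

Now the two ends of the path, in the same order of levels. The calculation gives a reaction energy of 58.7 kcal/mol in electronic energy between the minima at the two ends of the path at B3LYP-D3(BJ)/def2-SVP in the gas phase. Next comes a reaction energy of 56.6 kcal/mol in electronic energy between the minima at the two ends of the path at B3LYP/def2-SVP//B3LYP-D3(BJ)/def2-SVP in the gas phase. The third value is a reaction energy of 57.7 kcal/mol in electronic energy between the minima at the two ends of the path at M06-2X/def2-TZVP//B3LYP-D3(BJ)/def2-SVP in the gas phase.

Then the shifts of the barrier against the geometry's own level. According to the calculation, going from B3LYP-D3(BJ)/def2-SVP to B3LYP/def2-SVP//B3LYP-D3(BJ)/def2-SVP, in electronic energy in the gas phase, raises the barrier, counted from the minimum at the reactant end of the path, by 1.6 kcal/mol. Likewise, going from B3LYP-D3(BJ)/def2-SVP to M06-2X/def2-TZVP//B3LYP-D3(BJ)/def2-SVP, in electronic energy in the gas phase, raises the barrier, counted from the minimum at the reactant end of the path, by 6.4 kcal/mol.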